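Where on its path does the saddle point of `COC(=O)[CH:4]=[N+:5]=[N-:9].CS(=O)(=O)[C:8]#[N:3]>>COC(=O)[C@H:4]1[N:5]=[N:9][N:3]=[C:8]1S(C)(=O)=O` lie, and does this step stand with its class?

Start with the bonds that have to be made: C4-C8 and N9-N3. Each of these two joins an end of one molecule to an end of the other. Three bonds already present also take part. C4-N5 drops to a single bond, and C8-N3 drops to a double bond. N5-N9 is drawn as a double bond on both sides of the arrow. No bond comes apart outright.

Now look at the two molecules. The diazo compound `COC(=O)[CH:4]=[N+:5]=[N-:9]` holds a chain of three atoms, C4, N5 and N9, with a formal positive charge on N5 and a formal negative charge on N9. C4 carries one hydrogen and a methyl ester group, whose carbonyl carbon is bonded directly to C4. The nitrile `CS(=O)(=O)[C:8]#[N:3]` has C8 triple-bonded to N3. C8 also carries a methylsulfonyl group, attached through its sulfur, while N3 is a terminal atom with no substituent.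

As drawn, from left to right, this step is a 1,3-dipolar cycloaddition of a diazo compound to a nitrile.

Follow the atoms through to the product, `COC(=O)[C@H:4]1[N:5]=[N:9][N:3]=[C:8]1S(C)(=O)=O`. The diazo compound offers its two chain ends, C4 and N9, and the nitrile offers C8 and N3. C4 bonds to C8 and N9 bonds to N3, so the chain and the pair close into one ring, running C4, N5, N9, N3, C8 and back to C4. The product is drawn with no formal charges. C4 keeps its hydrogen and its ester group and now has four single bonds, to hydrogen, the ester carbon, N5 and C8, and it is drawn as a stereocentre. C8 keeps its methylsulfonyl group and stands double-bonded to N3 inside the ring. The ester group and the methylsulfonyl group therefore sit on neighbouring ring atoms, C4 and C8. N5, N9 and N3 form an unbroken run of three nitrogens that carry no substituents, with a double bond between N5 and N9 and a single bond between N9 and N3. Both substituted atoms of the ring are carbons. At the saddle point the reacting atoms form a ring of five atoms, and the ester's carbonyl group is s-cis to the reacting C4-N5 double bond.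

A bond's progress is the share made of its change in Wiberg bond order from end to end of the path; the energies, electronic, in the gas phase, at B3LYP-D3(BJ)/def2-SVP, count from the complex of the two partners. This step's barrier is 12.0 kcal/mol and its reaction energy -5.9 kcal/mol. The saddle point has C4-C8 at 1.94 Å (bond order 0.46) and N9-N3 at 2.45 Å (bond order 0.21). 33%: so far, on the mean, the two forming bonds have come at the saddle point; over 53 steps of the class, computed alike, the median is 33%, and the middle eight tenths run from 28% to 37%: this step lies inside that span. Cut in two at their median reaction energy, -10.0 kcal/mol, these steps part so: the more downhill half has its saddle points at a median of 31%, the other half at 36%: in this class the bonds have come less far at the saddle points of the more downhill steps; this step is of the less downhill half. Three classes computed alike, in the order of their median reaction energies, each with that median and with the median of how far the bonds have come at its saddle points: a 1,3-dipolar cycloaddition of a nitrile imine to an imine, 39 steps: -52.4 kcal/mol, 21%; a transfer of two hydrogens from formic acid to a carbonyl group, drawn as one step, 131 steps: -17.1 kcal/mol, 42%; this step's class, 53 steps: -10.0 kcal/mol, 33%. Of every 100 steps of this step's class 55 have the bond in C4-C8's place further along at the saddle point, 0 the one in N9-N3's place, and in 45 the two are level or no call can be made; in this step C4-C8 is the further along. A next step of this step's class has 5 points to allow for around the class's median: eight of ten or more of its steps keep within that; less far the more downhill that next step is.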